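What does the step `CC[C:3](C)=[C:5]=O.[CH2:8]=[O:2]>>CC[C@:3]1(C)[C:5](=O)[O:2][CH2:8]1` make of its two molecules, bond by bond? In the ketene `CC[C:3](C)=[C:5]=O`, an ethyl group and a methyl group sit on C3, and C3 is double-bonded to C5, which also carries a terminal oxygen. In the partner, formaldehyde `[CH2:8]=[O:2]`, two hydrogens sit on C8, and C8 is double-bonded to O2. The step drawn here, read from left to right, is a [2+2] cycloaddition of a ketene with a carbonyl compound to a beta-lactone. The product `CC[C@@:3]1(C)[CH2:8][O:2][C:5]1=O` contains a four-membered ring. Two bonds are new on the product side: C3-C8 forms, and C5-O2 forms. C3-C5 drops to a single bond, and C8-O2 drops to a single bond. As drawn, O2 is the ring oxygen between C5 and C8, C5 is the carbonyl carbon of the cyclic ester, and C8 is a methylene group between O2 and C3. C3 bears the ethyl group, the methyl group, C5 and C8, and the product is drawn with one configuration at this centre.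

One set of geometries, optimised at B3LYP-D3(BJ)/def2-SVP, serves both levels; reaction energies are differences between the separate, relaxed molecules of the two sides; electronic energies in the gas phase are used throughout. At M06-2X/def2-TZVP this step's reaction energy is -38.8 kcal/mol; at ωB97M-V/def2-TZVP it is -40.4 kcal/mol: a shift of -1.6 kcal/mol. In this class, with 383 steps counted, the same change of level shifts the reaction energy by -1.7 kcal/mol in the median, by -2.2 kcal/mol to -1.2 kcal/mol in eight of ten; among those counted, this step lies inside that span. Given a further step of the class, the reaction energy at ωB97M-V/def2-TZVP is estimated as the one at M06-2X/def2-TZVP less 1.7 kcal/mol, allowing 0.5 kcal/mol, that span's farthest reach from its median; such a margin covers the move from one level to the other and says nothing of the error left at the second. This step by the rule: -38.8 kcal/mol less 1.7 kcal/mol comes to -40.5 kcal/mol, against -40.4 kcal/mol at ωB97M-V/def2-TZVP, 0.1 kcal/mol away, inside the margin.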